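I start from the forecaster's first thought on this drawing: `c1ccc([N-:4][N+:7]#[CH:1])cc1.CC(=O)[C:5](C)=[CH2:2]>>CC(=O)[C@@:5]1(C)[CH:1]=[N:7][N:4](c2ccccc2)[CH2:2]1`. The forecaster thought that these ends were paired the less natural way.

I pause to read the drawing myself. The step drawn here, read from left to right, is a 1,3-dipolar cycloaddition of a nitrile imine to an alkene. Partner A is `[CH:1]#[N+:7][N-:4]c1ccccc1`, which bears C1, N4 and N7, and partner B is `[CH2:2]=[C:5](C)C(C)=O`, which bears C2 and C5. Two bonds form, C1-C5 and N4-C2. They close a ring of five atoms. C5 carries a methyl group and an acetyl group, and it becomes quaternary in the product. C2 is a bare methylene end. N4 carries the phenyl ring. C5-C2 drops to a single bond. C1-N7 goes from triple to double as drawn.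

Back to the forecaster's line of thought. The forecaster reasoned that C1 was the nucleophilic end of partner A. It reasoned that C2 was the electrophilic end of partner B, and it thought C1 should seek C2. It argued that C1 had to bond to C5 here. The forecaster expected the two groups on C5 to raise the barrier. It expected the mismatched polarity to do the same. It assumed that fixing two partners in place would add a cost to the barrier above the complex. It guessed one figure for that barrier on these counts.

The forecaster then turned to the two new contacts. It expected N4 to reach the open end C2 with ease. It expected C1-C5 to stay the longer contact at the transition state, and it expected N4-C2 to be the shorter one. The forecaster pictured both bonds as partly formed. It concluded that the transition state would be central.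

Now the calculation, one question at a time. I fix the convention for energies now: unless the sentence names something else, read every energy as free energy (low modes after Grimme, 1 M) at ωB97M-V/def2-TZVP on geometries from B3LYP-D3(BJ)/def2-SVP in the gas phase and every barrier as measured from the complex of the two partners.

How high is the climb? On the geometries optimised at B3LYP-D3(BJ)/def2-SVP, the saddle point's and those of the minima on both sides, the barrier in free energy (low modes after Grimme, 1 M) above the complex of the two partners in the gas phase comes to 9.3 kcal/mol at B3LYP-D3(BJ)/def2-SVP, 8.4 kcal/mol at B3LYP-D3(BJ)/6-31G(d), 8.3 kcal/mol at PBE0-D3(BJ)/def2-SVP, 11.8 kcal/mol at ωB97X-D/def2-SVP and 11.6 kcal/mol at ωB97M-V/def2-TZVP. The blind forecast of 24.0 kcal/mol for the barrier in free energy (low modes after Grimme, 1 M) above the complex of the two partners at ωB97M-V/def2-TZVP//B3LYP-D3(BJ)/def2-SVP in the gas phase was 12.4 kcal/mol too high.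

How far down does the whole step go? The two ends of the path lie apart by a reaction energy of -53.4 kcal/mol at ωB97M-V/def2-TZVP//B3LYP-D3(BJ)/def2-SVP in the gas phase, in free energy (low modes after Grimme, 1 M), between the minima at the two ends of the path.

I go to the saddle point next and take the new bonds one by one. The optimised structure has C1-C5 at 2.32 Å at the transition state. The forecast of 2.35 Å for C1-C5 was 0.03 Å too long, which counts as a hit.

The other new bond comes now. The same structure has N4-C2 at 2.35 Å. The forecast of 2.25 Å for N4-C2 was 0.10 Å too short, which counts as a hit.

For scale, I look at the finished ring. The path ends with C1-C5 at 1.53 Å at the product end of the path and N4-C2 at 1.47 Å.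

What remains is the look of the saddle point, and for that I need bond orders. The bond orders are of Wiberg's kind, in the IAO basis and the charges are IAO charges, at B3LYP-D3(BJ)/def2-SVP. Along the path the bonds change in one stage. The bonds that were there from the start carry a bond order of 2.14 for C1-N7 at the transition state, a bond order of 1.59 for C5-C2 and a bond order of 1.40 for N7-N4. The new pair carries a bond order of 0.23 for C1-C5 and a bond order of 0.24 for N4-C2. At the transition state, N4-C2 and C1-C5 are about equally far along. The two forming bonds have made 23% of their change in bond order on average at the transition state. The blind forecast that the transition state would be central does not hold: this is an early transition state.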